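Read the groups off the drawing first: `c1cc2c(cc(cc2)[C@@H]2[C@@H](C)[C:1](C(O2)=O)=[CH2:7])cc1.C[C:6](C)C>>[C:6](C)([CH2:7][C:1]1C(O[C@H](c2cc3c(cccc3)cc2)[C@H]1C)=O)(C)C`. In the substrate, C7 is an unsubstituted methylene carbon, double-bonded to the ring carbon C1. C1 sits in a five-membered ring and carries the ring carbonyl group on one side. On its other side stands a ring carbon with a methyl group, and the next ring carbon bears the naphthyl group and is bonded to the ring oxygen. The partner's radical carbon, C6, carries three methyl groups. One bond forms, C7-C6, and C7-C1 becomes a single bond. The product carries its radical centre on C1.

In kind, the step is an attack of a carbon radical on the methylene end of an alkene that bears a carbonyl group.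

The forecaster pictured the tert-butyl radical as electron-rich and nucleophilic. It reasoned that the ester group makes the alkene electron-poor, and that charge transfer should help at the transition state. The forecaster thought the methylene end should be the open site of attack, while the three methyl groups on C6 should cost a small penalty. It argued that the intrinsic barrier should be small, and that the transition state should be early. It also reasoned that lost attraction between the partners should add to the barrier, and that extra contact with the naphthyl group should add a little more. The forecaster expected a long forming bond at such a transition state.

Now the transition state itself, where the computation returns C7-C6 at 2.36 Å in the transition state. The forecast of 2.35 Å for C7-C6 came out 0.01 Å too short. Beside that stands C7-C6 at 1.56 Å at the path's product end. The alkene bond shows C7-C1 of length 1.32 Å at the reactant end, C7-C1 at 1.35 Å in the transition state and C7-C1 at 1.48 Å at the product end.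

How high is the climb? Barriers count from the complex of both partners, as gas-phase electronic energy. The origin of both geometries and energies is OrbMol v2, a neural network potential. The calculation puts this step at a 1.6 kcal/mol barrier. The blind guess of 6.0 kcal/mol for the barrier turned out 4.4 kcal/mol too high. For the step as a whole, the computed figure is a reaction energy of -28.4 kcal/mol from start to end of the path. The start is one located arrangement of the partners, in one conformer, which need not be the lowest. The potential imitates ωB97M-V in def2-TZVPD.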